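`O=[C:8]=[C:9](F)F.Cl[C:4]#[CH:7]`

Difluoroketene, `O=[C:8]=[C:9](F)F`, carries two fluorine atoms on C9 and its oxygen on C8. Its partner is a terminal alkyne with a hydrogen on C7 and one group on C4. In the chloro member, that group is chlorine: `O=[C:8]=[C:9](F)F.Cl[C:4]#[CH:7]>>O=[C:8]1[C:9](F)(F)[CH:7]=[C:4]1Cl`. In the tert-butyl member, it is a tert-butyl group: `O=[C:8]=[C:9](F)F.CC(C)(C)[C:4]#[CH:7]>>CC(C)(C)[C:4]1=[CH:7][C:9](F)(F)[C:8]1=O`.

The group that varies therefore sits directly on a reacting atom. C8-C4 forms at that atom, and C9-C7 forms in the same step. C9-C8 drops to a single bond. C4-C7, triple in the alkyne, is drawn double in the product. Each product is a four-membered ring.

What should this one change do to the barrier? The forecaster reasoned that the ketene would be the electrophile and the alkyne the donor partner. It expected the barrier to depend mainly on the electron richness of the alkyne. The tert-butyl group should push electron density onto both alkyne carbons. The forecaster thought that chlorine would withdraw charge and give a poorer partner. The size of the tert-butyl group on C4 should bring a penalty at the new C8-C4 bond, but the forecaster judged that penalty the weaker effect. The forecaster concluded that the tert-butyl member would have the lower barrier, and it guessed a figure for the gap.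

For the energies, the level is ωB97M-V/def2-TZVP//B3LYP-D3(BJ)/def2-SVP in the gas phase and the energies are given in electronic energy, unless something else is named; a barrier is counted from the separated molecules. The blind forecast that the tert-butyl member would have the lower barrier holds: the barrier in electronic energy above the separated molecules at ωB97M-V/def2-TZVP//B3LYP-D3(BJ)/def2-SVP in the gas phase for the tert-butyl member, 6.1 kcal/mol, is lower than that for the chloro member, 12.6 kcal/mol. On the size of the gap, the blind forecast of 2.5 kcal/mol for the gap by which the tert-butyl member would lie below the other, both barriers taken in electronic energy above the separated molecules at ωB97M-V/def2-TZVP//B3LYP-D3(BJ)/def2-SVP in the gas phase, came out 4.0 kcal/mol too small. In the calculation, the barrier in electronic energy above the separated molecules at ωB97M-V/def2-TZVP//B3LYP-D3(BJ)/def2-SVP in the gas phase of the tert-butyl member lies 6.5 kcal/mol below that of the chloro member.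

How does each transition state look? The bond orders are of Wiberg's kind, in the IAO basis and the charges are IAO charges, at B3LYP-D3(BJ)/def2-SVP. The new bond at the substituted atom is C8-C4, and the other new bond is C9-C7. C8-C4 is further along than C9-C7 at the transition state of the chloro member, and C8-C4 is further along than C9-C7 at the transition state of the tert-butyl member. The two members are about the same in the share of its change in bond order that C9-C7 has made, the share of its change in bond order that C8-C4 has made, the charge on C9, the charge on C8 and the charge on C7, all at the transition state.

What of the atom that bears the group? At C4, the charge on C4 at the transition state of the tert-butyl member, 0.04 e, is more positive than that at the transition state of the chloro member, -0.06 e.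

Where do the two saddle points lie on their paths? The transition state is early in both members.

Where does each step end? For the two products, the reaction energy in electronic energy between the separate, relaxed molecules of the two sides at ωB97M-V/def2-TZVP//B3LYP-D3(BJ)/def2-SVP in the gas phase for the chloro member, -77.8 kcal/mol, is lower than that for the tert-butyl member, -74.6 kcal/mol.

The method used for the geometries has its own pair of barriers: the barrier in electronic energy above the separated molecules at B3LYP-D3(BJ)/def2-SVP in the gas phase for the tert-butyl member, 1.5 kcal/mol, is lower than that for the chloro member, 7.9 kcal/mol.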